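The bonds to be made and the double bonds to be given up carry their atom labels in the reaction as drawn: `O=[C:9]=[CH:1]Cl.CC(C)[C:6](C)=[C:3]=O>>CC(C)[C@@:6]1(C)[C:9](=O)[C@@H:1](Cl)[C:3]1=O`. As drawn, from left to right, this step is a [2+2] cycloaddition of two ketenes to a cyclobutane-1,3-dione. The left-hand molecule is chloroketene. C9 is its ketene carbon, double-bonded to oxygen on one side and to C1 on the other, and C1 carries one hydrogen and the chlorine. The right-hand molecule is a ketene as well, with C3 double-bonded to oxygen and to C6. C6 carries a methyl group and an isopropyl group and has no hydrogen. Each molecule brings one carbon-carbon double bond to the reaction, and these are the two double bonds that change. The new bonds cross between the molecules. C1-C3 forms, joining the chlorine-bearing carbon of chloroketene to the ketene carbon of its partner. C9-C6 forms, joining the ketene carbon of chloroketene to the carbon of the partner that holds the methyl and isopropyl groups. C1-C9 drops to a single bond. C6-C3 drops to a single bond. Two bonds form and none breaks outright, and each oxygen stays double-bonded to its carbon as drawn. What is new in the product is a four-membered ring of carbon atoms, in which C3 and C9 are each a ketone carbon joined to both C1 and C6, C1 bears hydrogen and chlorine, and C6 bears methyl and isopropyl. The drawing gives C1 and C6 a defined configuration as stereocentres. In this class two molecules meet at the saddle point; level, geometries and harmonic frequencies: B3LYP-D3(BJ)/def2-SVP, gas phase; both barriers count from the separated molecules. Added here is the change in zero-point energy, the energy that a molecule's vibrations keep even at absolute zero. A correction of +0.6 kcal/mol leads from 17.5 kcal/mol in electronic energy to 18.1 kcal/mol with zero-point energy. In the 99 reactions counted for this class the median correction is +1.2 kcal/mol, four in five from +0.7 kcal/mol to +1.7 kcal/mol. For a further reaction of the class: its electronic barrier plus 1.2 kcal/mol, margin 0.5 kcal/mol: enough in at least four of five counted reactions. Here: 17.5 kcal/mol plus 1.2 kcal/mol makes 18.7 kcal/mol, against 18.1 kcal/mol computed: 0.6 kcal/mol apart, outside the margin.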